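`C[C:7]#[N+:3][CH2-:9].CC(C)N(C)[C:6]#[N:4]>>CC(C)N(C)[C:6]1=[N:4][CH2:9][N:3]=[C:7]1C` is the isopropyl member, and `C[C:7]#[N+:3][CH2-:9].CCN(C)[C:6]#[N:4]>>CCN(C)[C:6]1=[N:4][CH2:9][N:3]=[C:7]1C` is the ethyl member. One class holds both reactions shown: taken from left to right as drawn, either one is a 1,3-dipolar cycloaddition of a nitrile ylide to a cyano group.

Single change between the two: the isopropyl member has an isopropyl group on its amine nitrogen, and the ethyl member has an ethyl group there. Left-hand side of each member: two separate molecules. One is the nitrile ylide, with C7 carrying a methyl group, N3 in the middle with a formal plus charge, and the methylene end C9 with a formal minus charge. The other is the partner with the cyano group, C6 and N4, where C6 is bonded to the amine nitrogen. Right-hand side: one uncharged molecule with a five-membered ring. Ring order: C6, N4, C9, N3, C7. Two bonds are new on the right: C7-C6 forms, and C9-N4 forms. No bond is lost outright. C6-N4 drops to a double bond, and the triple bond of the nitrile ylide is also a double bond on the right. The amine nitrogen stays bonded to C6, outside the ring on the right. So on both sides the changed group sits one atom away from C6, on no atom whose bonds change.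

Lower means more negative or less positive, and a lower member is named only where the two differ by more than 1.0 kcal/mol; the level B3LYP-D3(BJ)/def2-SVP and the gas phase are common to the four reaction energies; the four numbers rest on the structures optimised at B3LYP-D3(BJ)/def2-SVP, on which the harmonic frequencies are computed at the same level; both reaction energies are defined alike: the difference between the separate, relaxed molecules of the two sides, with the left-hand side subtracted; in the zero-point-corrected energy each molecule's electronic energy is raised by the zero-point energy of its harmonic vibrations. The isopropyl member has a reaction energy of -67.1 kcal/mol in electronic energy, the ethyl member one of -69.0 kcal/mol; the difference comes to 1.9 kcal/mol, and the lower value belongs to the ethyl member. For the reaction energy in the zero-point-corrected energy the calculation returns -61.3 kcal/mol for the isopropyl member and -63.1 kcal/mol for the ethyl member: the ethyl member is lower in reaction energy by 1.8 kcal/mol. Run the ethyl member's reaction forwards and the isopropyl member's backwards, on paper: the energy of that exchange is the ethyl member's reaction energy less the isopropyl member's. The step from electronic energy to the zero-point-corrected energy changes the reaction energy of the isopropyl member by +5.8 kcal/mol and that of the ethyl member by +5.9 kcal/mol: the difference goes from -1.9 kcal/mol to -1.8 kcal/mol, a change of 0.1 kcal/mol. For 38 pairs from 30 reactions of the class, by size, reaction energies shift by 5.5 kcal/mol in the median and differences change by 0.2 kcal/mol; eight in ten differences change by no more than 0.5 kcal/mol; a lower member can be named in electronic energy in 27 pairs: in the zero-point-corrected energy the same member is lower in 26, the other in none, and the call is too close in 1; this pair is part of that count. For a pair of the class that was not counted, take the difference in the zero-point-corrected energy to be its value in electronic energy: within 0.5 kcal/mol of that value eight times out of ten; the ranking is kept in 26 of 27 ranked pairs; single reaction energies are shifted at least twice as much, 5.5 kcal/mol against 0.2 kcal/mol in the median; whether the harmonic treatment is right in itself, these counts do not say. In this pair the difference changes by 0.1 kcal/mol, within the rule's 0.5 kcal/mol; the ranking is the same both times: the ethyl member lies lower in electronic energy and in the zero-point-corrected energy.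

How often such an estimate holds was counted on some computed cases of the class; for further cases it may hold less often.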